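In `N#Cc1cccc(/[CH:2]=[CH:3]\[CH2:9][SiH3:1])c1` the alkene carbon C2 carries one hydrogen and an aryl ring, and this six-membered ring bears a cyano group meta to the point of attachment. C2 is joined by a double bond to C3, which carries one hydrogen and the methylene carbon C9. C9 in turn holds the silyl group, whose silicon, Si1, bears three hydrogens and no other substituent. The double bond is drawn with the aryl ring and C9 on the same side. Along the chain, then, the aryl ring stands on one alkene carbon, and the silyl group stands on the methylene attached to the other alkene carbon, with C9 and C3 lying between silicon and C2.

In the reaction, the silyl group changes its carbon: the Si1-C2 bond forms and the Si1-C9 bond breaks. In the same step, C3-C2 drops to a single bond and C9-C3 rises to a double bond. No hydrogen changes its atom, and the whole change is confined to the chain of Si1, C9, C3 and C2.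

The product is `N#Cc1cccc([C@H:2]([CH:3]=[CH2:9])[SiH3:1])c1`. Its C2 now carries four different groups: its original hydrogen, the aryl ring, the silyl group with its three hydrogens, and a vinyl group made up of C3 and C9. C2 is therefore a stereocentre, drawn here with one configuration. C3 keeps its hydrogen and is now the inner carbon of the vinyl group, while C9 is its methylene end, with two hydrogens and no bond to silicon. The cyano group remains on the ring, meta to the carbon that joins the ring to C2.

This reaction's class has a card, which rests on 33 reactions of our own computing; each is, as drawn, a 1,3-silyl shift of an allylsilane, and has a path that joins its two ends; all of them start from an (E)- or (Z)-3-substituted allylsilane with three hydrogens on silicon, an (E)-3-substituted allyldimethylsilane, or an (E)-crotylsilane with two hydrogens and an aryl or tert-butyl group on silicon; of this reaction the same holds, and the card was counted without it. A barrier counts from the minimum at the reactant end of the path; all energies are electronic, at ωB97M-V/def2-TZVP//B3LYP-D3(BJ)/def2-SVP in the gas phase. On the card the middle eight tenths of the barriers run from 45.4 kcal/mol to 49.9 kcal/mol, around a median of 47.1 kcal/mol: that median is the estimate for this reaction. Tried on its own members, each left out in turn, the median of the others misses the calculated barrier by 1.8 kcal/mol on the mean; 76% of these estimates lie within two kcal/mol. Computed for this reaction itself, the barrier is 47.3 kcal/mol. This barrier lies inside the span in which eight of ten of the card's barriers lie. At 0.2 kcal/mol too low, the estimate's miss is smaller than the card's mean error of 1.8 kcal/mol. At the saddle point, Si1-C2 measures 2.29 Å to 2.40 Å in eight of ten of the card's reactions; the estimate, their median, is 2.36 Å, the calculated length 2.40 Å, 0.04 Å apart; Si1-C9 measures 2.33 Å to 2.49 Å in eight of ten of the card's reactions; the estimate, their median, is 2.37 Å, the calculated length 2.42 Å, 0.05 Å apart. As judged by how far its bonds have changed, the saddle point is central.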